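Start with the groups at the reacting atoms, as drawn in `C[NH:3][C:6](=O)[N:4]=[C:8]=N>>[H]/N=[C:8](\[N:4]=[C:6]=O)[NH:3]C`: N3 carries a methyl group and one hydrogen, C6 is a carbonyl carbon, and C8 is the central carbon of a carbodiimide unit, with N4 on one side and a terminal nitrogen bearing one hydrogen on the other. In this step a carbon-nitrogen bond forms, a carbon-nitrogen bond breaks, a carbon-nitrogen single bond becomes a double bond and a carbon-nitrogen double bond becomes a single bond; the steps of its class, steps that start from one molecule, taken from a public data set and computed anew, all share this pattern of bonds between the same elements. The sorting looks at the changing bonds and at which of them share an atom, at nothing beyond in the molecule; the members hold up to 10 non-hydrogen atoms. The reactant is a single molecule in which C6 holds N3, N4 and its oxygen, linking the methylamino group to the carbodiimide chain. N4 is the bridge between the two carbons, single to C6 and double to C8. C8 has two neighbours, both nitrogens, each joined by a double bond. N3 is the atom that changes partner: N3-C8 forms and N3-C6 breaks, in the same step. Between the two carbons, N4-C8 drops to a single bond and C6-N4 rises to a double bond. At the saddle point the reacting atoms N3, C6, N4 and C8 form a ring of four atoms. New in the product is an isocyanate group, with C6 now bearing just N4 and its oxygen, while C8 now bears three nitrogens: the methylamino N3, N4 and the imine nitrogen. Geometries from B3LYP-D3(BJ)/def2-SVP; on them electronic energies in the gas phase, barriers from the minimum at the reactant end of the path. This step's barrier reads 34.3 kcal/mol at M06-2X/def2-TZVP and 32.4 kcal/mol at ωB97M-V/def2-TZVP, a move by -1.9 kcal/mol. In its class, 116 steps computed alike, the same change comes to -1.6 kcal/mol in the median and to between -2.4 kcal/mol and -0.6 kcal/mol in eight of ten: this step lies inside that span. What carries over to a next step computed alike is the barrier at M06-2X/def2-TZVP plus the class's median, with an allowance of 1.0 kcal/mol, as an estimate of the barrier at ωB97M-V/def2-TZVP: the sum lay that near in eight of ten or more of the steps counted. Taken as it is, this step's barrier at M06-2X/def2-TZVP misses the one at ωB97M-V/def2-TZVP by 1.9 kcal/mol; once the median is added the distance is 0.3 kcal/mol (the sum: 32.7 kcal/mol): within the allowance. The 116 steps counted include this step.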